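Notes to self on the fragmentation of `C[C:5](C)([N:2]=[C:4]=[NH:3])[CH3:6]` into `C[C:5](C)=[CH2:6]` and `[NH2:3][C:4]#[N:2]`.

What sits where, read off the drawing. C5 is a quaternary carbon: it carries two spectator methyl groups, the methyl carbon C6 with H6 on it, and the nitrogen N2. N2 is one end of a cumulated chain that runs through C4 to the terminal nitrogen N3, which already bears one hydrogen of its own. Counting H6, C6, C5, N2, C4 and N3 gives six atoms, and these are the ring of the transition state. Three bonds change as drawn. N3-H6 forms. C6-H6 breaks. C5-N2 breaks. Alongside, C5-C6 rises to a double bond, and the cumulated pair around C4 is redrawn as a triple bond on the N2 side and a single bond on the N3 side.

Now what a forecaster made of this from the structures alone. The forecaster reasoned that the breaking and forming bonds all belong to one cyclic electron shift, so the path should run in one stage with no intermediate. On the height, it reasoned that a carbon-hydrogen bond and a carbon-nitrogen bond have to be given up while the new pi bonds would still pay back only part of the cost. On timing, the forecaster expected the hydrogen transfer to come first. It thought that the light hydrogen would move toward nitrogen and put negative charge on the cumulene (a mistake in sign, since a proton brings positive charge), and that N2 would become a good leaving group only once the fragment had gained the proton. The transition state was expected near the middle of the path.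

Conventions before anything else: bond orders are Wiberg bond orders in the IAO basis, and barriers are counted from the minimum at the reactant end of the path; unless something else is named they are given in electronic energy, in the gas phase, at B3LYP-D3(BJ)/def2-SVP.

Start at the reactant end and check where H6 stands relative to N3 and what the bond from C5 to nitrogen looks like. The calculation gives this starting picture: 1% into the stretch of the path in which the bonds change, the electronic energy at B3LYP-D3(BJ)/def2-SVP in the gas phase stands at 14.2 kcal/mol above the minimum at the reactant end of the path; N3-H6 is 2.17 Å long (bond order 0.02), C6-H6 is 1.10 Å long (0.93), C5-N2 is 1.59 Å long (0.84).

From here, keep an eye on two things: the bond from C5 to N2, and the position of H6 between its two partners. The next stop is the top of the climb, where 75% into that stretch the energy stands at 45.5 kcal/mol; N3-H6 is 1.46 Å long (bond order 0.32), C6-H6 is 1.28 Å long (0.56), C5-N2 is 2.39 Å long (0.21). The calculation places the saddle point here too: the transition state lies at 75% of the stretch of the path in which the bonds change.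

On the shape of the path: the blind forecast that the path would run in one stage holds: the path has a single stage.

How are the three bond changes spread over the path? For the heavy-atom bond, the calculation finds that C5-N2 reaches half of its change at 46% of the stretch of the path in which the bonds change. For the two bonds to H6, along the path C6-H6 and N3-H6 change together. On the sequence: the blind forecast that C6-H6 would change before C5-N2 along the path does not hold: along the path C5-N2 changes before C6-H6.

On the position of the transition state: the forecast that the transition state would be central holds: judged by how far the bond changes have come, the transition state is central.

How high is the climb? The calculation gives a barrier of 45.5 kcal/mol in electronic energy above the minimum at the reactant end of the path at B3LYP-D3(BJ)/def2-SVP in the gas phase. The single-point refinement on the same geometries gives a barrier of 48.2 kcal/mol in electronic energy above the minimum at the reactant end of the path at ωB97M-V/def2-TZVP//B3LYP-D3(BJ)/def2-SVP in the gas phase. On the barrier height: the blind forecast of 40.0 kcal/mol for the barrier in electronic energy above the minimum at the reactant end of the path at B3LYP-D3(BJ)/def2-SVP in the gas phase came out 5.5 kcal/mol too low.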